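`N1[C@@H:5]([C:1]#[N:3])[C@H:7]1[CH3:9]`

A ring of six reacting atoms, C9, H9, C7, C5, C1 and N3, stands at the saddle point of the step `N1[C@@H:5]([C:1]#[N:3])[C@H:7]1[CH3:9]>>N1[CH:5]=[C:1]=[N:3][CH2:9][CH2:7]1`. The drawn structures say what this ring has to accomplish. The reactant is a three-membered ring of one nitrogen, C5 and C7, with a cyano group on C5 and a methyl group on C7. C7-C5 breaks, and the three-membered ring opens. C9-H9 breaks and C7-H9 forms, which turns the methyl group into a methylene unit and hands its hydrogen to C7. C9-N3 forms and closes a six-membered ring. In the drawing, C5-C1 rises to a double bond, and C1-N3 goes from a triple bond to a double bond. The ring nitrogen stays bonded to C5 and C7.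

The saddle point and the minima on both sides were optimised at B3LYP-D3(BJ)/def2-SVP. The other two levels, B3LYP/def2-SVP and ωB97M-V/def2-TZVP, are single points on those geometries. This review of the case is confined to two questions. How high is the barrier of this step at each level? What does the reaction energy come to at each?

The level is B3LYP-D3(BJ)/def2-SVP in the gas phase and the energies are given in electronic energy, unless something else is named; a barrier is counted from the minimum at the reactant end of the path. The geometry's own level sets the starting point, with a barrier in electronic energy above the minimum at the reactant end of the path at B3LYP-D3(BJ)/def2-SVP in the gas phase that comes to 83.4 kcal/mol. Next in the series comes a barrier in electronic energy above the minimum at the reactant end of the path at B3LYP/def2-SVP//B3LYP-D3(BJ)/def2-SVP in the gas phase that comes to 84.4 kcal/mol. The last single point, with a different functional and a different basis set, yields a barrier in electronic energy above the minimum at the reactant end of the path at ωB97M-V/def2-TZVP//B3LYP-D3(BJ)/def2-SVP in the gas phase that comes to 90.7 kcal/mol.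

Now the two ends of the path. The geometry's own level assigns the step a reaction energy of 31.2 kcal/mol in electronic energy between the minima at the two ends of the path at B3LYP-D3(BJ)/def2-SVP in the gas phase. The first single point returns a reaction energy of 32.4 kcal/mol in electronic energy between the minima at the two ends of the path at B3LYP/def2-SVP//B3LYP-D3(BJ)/def2-SVP in the gas phase. The second brings a reaction energy of 38.1 kcal/mol in electronic energy between the minima at the two ends of the path at ωB97M-V/def2-TZVP//B3LYP-D3(BJ)/def2-SVP in the gas phase.

What separates the barrier of the last single point from that of the geometry's own level? Set against B3LYP-D3(BJ)/def2-SVP, ωB97M-V/def2-TZVP//B3LYP-D3(BJ)/def2-SVP raises the barrier, counted from the minimum at the reactant end of the path, by 7.4 kcal/mol, both in electronic energy in the gas phase.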